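The bonds to make in `C[C:1]1=[N+:3]([O-:5])CCC1.CC[C:8]#[C:2]C>>CC[C:8]1=[C:2](C)[C@@:1]2(C)CCC[N:3]2[O:5]1` are C1-C2 and O5-C8, the two new links between the molecules, and no bond is drawn as broken. The molecule on the left is a nitrone built into a ring of five atoms. C1 and N3 are joined by a double bond, and three methylene groups complete the ring between them, so one methylene group stands on C1 and another on N3. N3 carries the formal positive charge. O5 is bonded to N3, carries the formal negative charge and lies outside the ring. C1 bears a methyl group. The partner is an open-chain alkyne with its triple bond between C2 and C8 and no hydrogen on either carbon: C2 bears a methyl group and C8 an ethyl group. As drawn, C1-N3 drops to a single bond and C2-C8 drops to a double bond. New in the product is a second ring of five atoms, running through C1, C2, C8, O5 and N3. N3 and O5 are formally neutral in the product, O5 now bears C8, and C1 is a stereocentre that bears C2.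

A card (a summary in numbers, counted over reactions of one class) of this reaction's class rests on 57 reactions that we have computed ourselves; each is, as drawn, a 1,3-dipolar cycloaddition of a nitrone to an alkyne; without exception they pair a nitrone with a disubstituted alkyne. Energies are electronic energies at ωB97M-V/def2-TZVP//B3LYP-D3(BJ)/def2-SVP in the gas phase; a barrier counts from the separated molecules. The barriers on the card centre on a median of 12.0 kcal/mol and, for eight of ten, stay between 6.5 kcal/mol and 14.5 kcal/mol. On its own members, one left out at a time, the card's estimate errs by 2.3 kcal/mol on the mean and stays within two kcal/mol for 61% of them. Left out in its turn, this reaction is given 11.9 kcal/mol. Computed for this reaction itself, the barrier is 16.3 kcal/mol. This barrier lies over the upper end of the span in which eight of ten of the card's barriers lie. By 4.4 kcal/mol the estimate is too low: a miss larger than the card's mean error, 2.3 kcal/mol. At the saddle point, for C1-C2 eight of ten of the card's reactions have 2.07 Å to 2.28 Å, the card estimates 2.20 Å, and the calculation gives 2.21 Å; for O5-C8 eight of ten of the card's reactions have 2.02 Å to 2.32 Å, the card estimates 2.12 Å, and the calculation gives 2.08 Å.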